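How far does the barrier of this step differ from one level of theory to the next?

Start from the drawing, `COC[C:3]#[C:7][CH2:1][S:4][CH:5]=[CH2:2]>>COC[C:3]([CH2:2][CH:5]=[S:4])=[C:7]=[CH2:1]`, and look at what sits on the reacting atoms. C1 is a methylene carbon, bonded to S4 on one side and to the alkyne carbon C7 on the other. C3, the other alkyne carbon, carries the methoxymethyl group. S4 also bears a vinyl group: C5 is the carbon next to sulfur and C2 is its methylene end. Comparing the two sides of the drawing, C2-C3 forms and S4-C1 breaks. C5-S4 rises to a double bond, C1-C7 rises to a double bond, C3-C7 drops to a double bond, and C2-C5 drops to a single bond. As drawn, from left to right, this step is a propargyl Claisen-type [3,3]-sigmatropic rearrangement to an allene. At the saddle point the reacting atoms form a ring of six atoms.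

The saddle point and the minima on both sides were optimised at B3LYP-D3(BJ)/def2-SVP, and every other level here is a single point on those geometries. What does each change of level do to the barrier? And how high is the barrier at each level? As a convention for all that comes, the level is B3LYP-D3(BJ)/def2-SVP in the gas phase, the energies are given in electronic energy and a barrier is counted from the reactant at its lowest located minimum, unless something else is named.

Take the dispersion term on its own: at B3LYP-D3(BJ)/def2-SVP, in electronic energy, the D3(BJ) dispersion term lowers the barrier, counted from the reactant at its lowest located minimum, by 3.0 kcal/mol. Next, the same basis set with a different functional: with B3LYP-D3(BJ)/def2-SVP as the reference, PBE0-D3(BJ)/def2-SVP//B3LYP-D3(BJ)/def2-SVP moves the barrier, counted from the reactant at its lowest located minimum, by no more than 1.0 kcal/mol, in electronic energy in the gas phase: the two values count as about the same. Then a change of basis set as well: with B3LYP-D3(BJ)/def2-SVP as the reference, PBE0-D3(BJ)/def2-TZVP//B3LYP-D3(BJ)/def2-SVP gives a barrier, counted from the reactant at its lowest located minimum, that is 2.4 kcal/mol higher, in electronic energy in the gas phase. The remaining level is a different functional and a different basis set: with B3LYP-D3(BJ)/def2-SVP as the reference, ωB97X-D/6-311+G(d,p)//B3LYP-D3(BJ)/def2-SVP gives a barrier, counted from the reactant at its lowest located minimum, that is 5.9 kcal/mol higher, in electronic energy in the gas phase.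

That leaves the height itself, level by level, in the same order: with the saddle point and the minima on both sides kept as optimised at B3LYP-D3(BJ)/def2-SVP, the barrier in electronic energy above the reactant at its lowest located minimum in the gas phase comes to 19.5 kcal/mol at B3LYP-D3(BJ)/def2-SVP, 22.5 kcal/mol at B3LYP/def2-SVP, 20.5 kcal/mol at PBE0-D3(BJ)/def2-SVP, 21.9 kcal/mol at PBE0-D3(BJ)/def2-TZVP and 25.4 kcal/mol at ωB97X-D/6-311+G(d,p).

Now the reaction energies, in that order again. The step comes out with a -9.4 kcal/mol reaction energy at B3LYP-D3(BJ)/def2-SVP in the gas phase, in electronic energy, between the reactant and the product, each at its lowest located minimum. Next stands a -8.0 kcal/mol reaction energy at B3LYP/def2-SVP//B3LYP-D3(BJ)/def2-SVP in the gas phase, in electronic energy, between the reactant and the product, each at its lowest located minimum. After that comes a -9.5 kcal/mol reaction energy at PBE0-D3(BJ)/def2-SVP//B3LYP-D3(BJ)/def2-SVP in the gas phase, in electronic energy, between the reactant and the product, each at its lowest located minimum. Then there is a -5.7 kcal/mol reaction energy at PBE0-D3(BJ)/def2-TZVP//B3LYP-D3(BJ)/def2-SVP in the gas phase, in electronic energy, between the reactant and the product, each at its lowest located minimum. The last entry is a -7.5 kcal/mol reaction energy at ωB97X-D/6-311+G(d,p)//B3LYP-D3(BJ)/def2-SVP in the gas phase, in electronic energy, between the reactant and the product, each at its lowest located minimum.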